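`C[CH:4]=[C:7]=O.CC(C)[CH:8]=[O:5]>>CC(C)[C@H:8]1[C@H:4](C)[C:7](=O)[O:5]1`

`C[CH:4]=[C:7]=O.CC[CH:8]=[O:5]>>CC[C@H:8]1[C@H:4](C)[C:7](=O)[O:5]1`

Taken from left to right as drawn, the one reaction is a [2+2] cycloaddition of a ketene with a carbonyl compound to a beta-lactone and so is the other.

The single change between the two reactions is the group on C8: an isopropyl group in the isopropyl member, an ethyl group in the ethyl member. The left-hand side of each member holds two molecules: the ketene, with a methyl group on C4 and a double bond C4-C7, and an aldehyde, with a double bond C8-O5. The right-hand side of each holds one molecule, a beta-lactone with a four-membered ring. That ring is built from C8, C4, C7 and O5. In both members, C4-C8 forms and C7-O5 forms. C4-C7 drops to a single bond, and C8-O5 drops to a single bond. The changed group sits directly on C8, one of the atoms whose bonds change, on both sides: on the aldehyde carbon at the left, on a ring carbon at the right.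

Right-hand side less left-hand side, taken between the separate, relaxed molecules of the two sides: that is either member's reaction energy; the level B3LYP-D3(BJ)/def2-SVP and electronic energy are common to the four reaction energies; lower means more negative or less positive, and a lower member is named only where the two differ by more than 1.0 kcal/mol; reactants and products keep their gas-phase structures, and the solvent model is applied to these in a single-point calculation.

The isopropyl member has a reaction energy of -34.4 kcal/mol in the gas phase, the ethyl member one of -33.3 kcal/mol: a difference of 1.1 kcal/mol, and the isopropyl member lies lower.

The reaction energies in a conductor-like polarizable continuum model of toluene are -34.6 kcal/mol (the isopropyl member) and -33.6 kcal/mol (the ethyl member); with a difference of 1.0 kcal/mol no lower member is named.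

The ethyl member's reaction energy less the isopropyl member's equals the energy of an exchange on paper, in which the ethyl member's reaction runs forwards and the isopropyl member's backwards.

The isopropyl member's reaction energy shifts by -0.2 kcal/mol between the gas phase and the conductor-like model of toluene; the ethyl member's shifts by -0.3 kcal/mol; with its sign, the difference is +1.1 kcal/mol before and +1.0 kcal/mol after the change, 0.1 kcal/mol apart.

The count for this class covers 461 pairs built from 357 reactions: signs aside, the median is 0.2 kcal/mol for a reaction energy's shift and 0.2 kcal/mol for a difference's change, and 0.4 kcal/mol bounds the change in eight pairs out of ten; for the 393 pairs that can be ranked in the gas phase, the ranking in the conductor-like model of toluene is the same in 387, reversed in none and too close to call in 6; this pair was itself counted.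

Given a further pair from this class, estimate the difference in the conductor-like model of toluene by the one in the gas phase; eight times out of ten the two lie within 0.4 kcal/mol; of the 393 ranked pairs the ranking survives in 387; for a single reaction energy the median shift, 0.2 kcal/mol, is not above the 0.2 kcal/mol by which a difference changes; the 0.4 kcal/mol reflects how the differences scatter, not how accurate the continuum model is.

Held against that rule, this pair's difference changes by 0.1 kcal/mol, within the rule's 0.4 kcal/mol; the ranking that can be given in the gas phase, with the isopropyl member lower, is too close to call in the conductor-like model of toluene.

How often such an estimate holds was counted on some computed cases of the class; for further cases it may hold less often.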